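Let us start, as always, with what the drawing tells you. One partner is `[H]/[N:9]=[CH:8]/[C:10](C)=[C:4]=[NH:5]`. Read along its chain: N9 is an imine nitrogen carrying one hydrogen, doubly bonded to C8. C8 is singly bonded to C10, which bears a methyl group. C10 is doubly bonded to C4, and C4 is doubly bonded again to N5, which also carries a hydrogen. So C4 sits in the middle of two cumulated double bonds. The other partner is ethylene, `C=[CH2:6]`, and the hydrogen that matters, H6, sits directly on the alkene carbon C6.

What has to happen to reach `[H]/[N:5]=[C:4](/[C:10](C)=[CH:8]\[NH2:9])[CH:6]=C`? C4-C6 forms. N9-H6 forms. C6-H6 breaks. Count the atoms involved, C6, H6, N9, C8, C10 and C4, and you have a ring of six at the transition state. In the chain, N9-C8 drops to a single bond, C10-C8 rises to a double bond, and C4-C10 drops to a single bond.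

What would you guess from the drawing alone? A forecaster who saw only the structures tried this. The forecaster reasoned that C4 should draw the attack of C6, so that carbon-carbon bonding would build up charge and only then pull H6 across to N9. It therefore expected a single transition state but a path running in two stages. Within the hydrogen transfer, the forecaster held that the old bond to carbon would have to loosen before the new bond to nitrogen could be set up. The forecaster argued that removing a vinylic hydrogen and distorting the ring to reach the cumulated carbon should put the transition state late. It expected a barrier above that of ordinary ene reactions, which would use allylic hydrogens.

Now walk the path. Two conventions before any number. On energies, what follows is electronic energy at B3LYP-D3(BJ)/def2-SVP in the gas phase wherever nothing else is named, with each barrier counted from the complex of the two partners. On the electronic quantities, the charges are IAO charges and the bond orders are of Wiberg's kind, in the IAO basis.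

Look at the three bonds of the ring in the middle of the stretch: 50% into the stretch of the path in which the bonds change, the electronic energy at B3LYP-D3(BJ)/def2-SVP in the gas phase stands at 31.4 kcal/mol above the complex of the two partners; C4-C6 is 2.02 Å long (bond order 0.37), N9-H6 is 1.53 Å long (0.24), C6-H6 is 1.19 Å long (0.65). Where is the top? The transition state comes at 55% of the stretch of the path in which the bonds change. On its position, the blind forecast that the transition state would be late does not hold: judged by how far the bond changes have come, the transition state is early.

Next, look at where H6 stands on the product side of the top: 76% into the stretch of the path in which the bonds change, the electronic energy at B3LYP-D3(BJ)/def2-SVP in the gas phase stands at 8.6 kcal/mol above the complex of the two partners; C4-C6 is 1.84 Å long (bond order 0.78), N9-H6 is 1.04 Å long (0.79), C6-H6 is 1.72 Å long (0.11). How do the two bonds to H6 share the journey? C6-H6 is half changed at 59% of the stretch of the path in which the bonds change, and N9-H6 is half changed at 60% of that stretch. On the sequence, the blind forecast that C6-H6 would change before N9-H6 along the path does not hold: along the path C6-H6 and N9-H6 change together. On the shape of the path, the forecast that the path would run in two stages does not hold: along the path the bonds change in one stage.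

How high is the climb? The calculation gives a barrier of 32.1 kcal/mol in electronic energy above the complex of the two partners at B3LYP-D3(BJ)/def2-SVP in the gas phase. On the same geometry, the second method gives a barrier of 39.8 kcal/mol in electronic energy above the complex of the two partners at ωB97M-V/def2-TZVP//B3LYP-D3(BJ)/def2-SVP in the gas phase. As for the height, the blind forecast of 40.0 kcal/mol for the barrier in electronic energy above the complex of the two partners at B3LYP-D3(BJ)/def2-SVP in the gas phase came out 7.9 kcal/mol too high.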